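The ring of atoms in which the bonds change, six of them at the saddle point, is to be read off the labels of `Br/[CH:2]=[CH:6]/[CH:1]=[CH2:8].CCC(=O)/[CH:3]=[CH:5]\C>>CCC(=O)[C@@H:3]1[CH2:8][CH:1]=[CH:6][C@H:2](Br)[C@@H:5]1C`: it runs C3, C8, C1, C6, C2, C5 and back to C3. The step drawn here, read from left to right, is a Diels-Alder reaction.

What has to be known before any energy is worth asking for? The bonds at stake, and the drawing supplies them. C8-C3 forms. C2-C5 forms. C1-C6 rises to a double bond. C8-C1 drops to a single bond, C6-C2 drops to a single bond, and C3-C5 drops to a single bond. Bromine stays on C2, the propanoyl group on C3 and the methyl group on C5. The saddle point is endo, with the carbonyl of the propanoyl group s-cis to the reacting C3-C5 double bond.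

Next, a careful reader asks where these structures come from. The saddle point and the minima on both sides were optimised at B3LYP-D3(BJ)/def2-SVP. Every other level here is a single point on those structures. Two questions stay open. In which direction does the barrier shift on each change of level, and by how much? And what is the barrier at each level once the shift is known? An energy means nothing until its convention is fixed: unless the sentence names something else, read every energy as electronic energy at B3LYP-D3(BJ)/def2-SVP in the gas phase and every barrier as measured from the separated molecules.

Take the shifts first, beginning with the single points at M06-2X/6-31G(d). For this saddle point, going from B3LYP-D3(BJ)/def2-SVP to M06-2X/6-31G(d)//B3LYP-D3(BJ)/def2-SVP, in electronic energy in the gas phase, raises the barrier, counted from the separated molecules, by 2.1 kcal/mol. The remaining level is ωB97X-D/def2-TZVP. Here, going from B3LYP-D3(BJ)/def2-SVP to ωB97X-D/def2-TZVP//B3LYP-D3(BJ)/def2-SVP, in electronic energy in the gas phase, raises the barrier, counted from the separated molecules, by 7.7 kcal/mol.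

A shift alone leaves the height of the barrier unstated, and that height is the number still owed. For this step, keeping the structures of the saddle point and of the minima on both sides as B3LYP-D3(BJ)/def2-SVP gave them, the barrier in electronic energy above the separated molecules in the gas phase is 12.9 kcal/mol at B3LYP-D3(BJ)/def2-SVP, 15.0 kcal/mol at M06-2X/6-31G(d) and 20.6 kcal/mol at ωB97X-D/def2-TZVP.

One question remains: how far apart in energy do the two sides of the drawn reaction lie? The calculation finds a reaction energy that comes to -43.8 kcal/mol between the separate, relaxed molecules of the two sides, in electronic energy at B3LYP-D3(BJ)/def2-SVP in the gas phase. Next comes a reaction energy that comes to -50.6 kcal/mol between the separate, relaxed molecules of the two sides, in electronic energy at M06-2X/6-31G(d)//B3LYP-D3(BJ)/def2-SVP in the gas phase. The third entry is a reaction energy that comes to -44.9 kcal/mol between the separate, relaxed molecules of the two sides, in electronic energy at ωB97X-D/def2-TZVP//B3LYP-D3(BJ)/def2-SVP in the gas phase.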